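At the reactant end of the path every bond is still as drawn in the two starting molecules, and the discussion of this case can open with them alone. The reaction as drawn is `CC(=O)[N-:8][N+:4](C)=[CH2:6].c1cc([C:2]#[CH:9])ccn1>>CC(=O)[N:8]1[N:4](C)[CH2:6][C:2](c2ccncc2)=[CH:9]1`. In `[CH2:6]=[N+:4](C)[N-:8]C(C)=O` an acetyl group is attached to N8, which carries a formal negative charge. N8 is bonded to N4, which carries a formal positive charge, a methyl group and a double bond to the methylene carbon C6. In `[CH:9]#[C:2]c1ccncc1` a pyridine ring is attached to C2 of the triple bond C2-C9, and C9 bears a hydrogen. The step drawn here, read from left to right, is a 1,3-dipolar cycloaddition of an azomethine imine to an alkyne.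

Reading the two sides of the drawing against each other, C6-C2 forms and N8-C9 forms. C6-N4 drops to a single bond, and C2-C9 is drawn as a double bond in the product. The product `CC(=O)[N:8]1[CH:9]=[C:2](c2ccncc2)[CH2:6][N:4]1C` contains a five-membered ring with two neighbouring nitrogen atoms. In that ring the pyridine ring stands on C2, C9 is joined to N8, and C6 is joined to N4. What the drawing leaves open is the course of the path between its two ends.

Throughout, unless the sentence names something else, read every energy as electronic energy at B3LYP-D3(BJ)/def2-SVP in the gas phase and every barrier as measured from the complex of the two partners. Likewise, by bond order is meant the Wiberg bond order in the IAO basis. The atom pairs to watch are C6 with C2 and N8 with C9. In the calculation, 1% of the way along the stretch of the path in which the bonds change, the electronic energy at B3LYP-D3(BJ)/def2-SVP in the gas phase lies 4.1 kcal/mol above the complex of the two partners; C6-C2 measures 2.86 Å (bond order 0.05), N8-C9 measures 2.52 Å (0.08).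

Where does the transition state lie? On the computed path, the transition state lies at 36% of the stretch of the path in which the bonds change. How high is it? The calculation gives a barrier of 8.6 kcal/mol at B3LYP-D3(BJ)/def2-SVP in the gas phase, in electronic energy, above the complex of the two partners. Beside it stands a barrier of 12.4 kcal/mol at ωB97M-V/def2-TZVP//B3LYP-D3(BJ)/def2-SVP in the gas phase, in electronic energy, above the complex of the two partners. How far have the two forming bonds come at that place? In the calculation, at the transition state the two forming bonds stand, on average, at 25% of their change in bond order; under 40% counts as early and over 60% as late, so it is early; the per cent of the stretch measures something else, the place on the way.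

Do N8-C9 and C6-C2 change together or one after the other? Along the path N8-C9 and C6-C2 change together. Along the path the bonds change in one stage. At what point of the stretch does each of them reach the midpoint of its change? In the calculation, N8-C9 reaches half of its change at 53% of the stretch of the path in which the bonds change, and C6-C2 reaches half of its change at 55% of that stretch.

The same two bonds, C6-C2 and N8-C9, now come up once more at a point beyond the transition state. Then, on the computed path, 74% of the way along the stretch of the path in which the bonds change, the electronic energy at B3LYP-D3(BJ)/def2-SVP in the gas phase lies 19.5 kcal/mol below the complex of the two partners; C6-C2 measures 1.80 Å (bond order 0.79), N8-C9 measures 1.69 Å (0.86). At 74% of that stretch the path is not yet at its end: the energy there lies 43.2 kcal/mol above the minimum at the product end of the path. The computed step has a reaction energy of -62.7 kcal/mol at B3LYP-D3(BJ)/def2-SVP in the gas phase, in electronic energy, between the minima at the two ends of the path.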